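Which bonds are made and which are lost in `[CH2:4]=[O+:7][O-:2].O=C1CCC[CH:6]=[C:5]1Cl>>O=C1CCC[C@H:6]2[O:2][O:7][CH2:4][C@@:5]12Cl`, and what stands at the reacting atoms?

The step drawn here, read from left to right, is a 1,3-dipolar cycloaddition of a carbonyl oxide to an alkene.

Two bonds form: C4-C5 and O2-C6. What is gone on the product side is the double bond of each reactant: C4-O7 drops to a single bond, and C5-C6 drops to a single bond. The carbonyl oxide is a chain of three atoms: C4, a methylene end with two hydrogens, is double-bonded to O7, which bears a positive formal charge, and O7 is singly bonded to O2, which bears a negative one. The alkene is a cyclohexenone, a six-membered ring ketone whose double bond lies next to the carbonyl group. C5 stands between the carbonyl carbon and C6 and bears a chlorine atom; C6 bears one hydrogen and is bonded to a ring methylene carbon. The product carries no formal charges. Its new five-membered ring consists of C4, C5, C6, O2 and O7, with a peroxide link between the two oxygens, and it is fused to the ketone ring at C5 and C6. C5 now bears chlorine, C4, C6 and the carbonyl carbon; C6 bears O2 and its one hydrogen, and both are drawn as stereocentres.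

A reaction energy is the difference between the separate, relaxed molecules of the two sides; electronic energies in the gas phase are used throughout; one set of geometries, optimised at B3LYP-D3(BJ)/def2-SVP, serves both levels.

From B3LYP-D3(BJ)/def2-SVP to ωB97M-V/def2-TZVP this step's reaction energy goes from -64.7 kcal/mol to -68.0 kcal/mol: the reaction energy shifts by -3.3 kcal/mol.

For this class (241 counted steps), the shift has its median at -4.2 kcal/mol; -5.1 kcal/mol to -3.0 kcal/mol holds eight of ten; among those counted, this step lies inside that span.

For a further step in this class, the estimate of the reaction energy at ωB97M-V/def2-TZVP is the value at B3LYP-D3(BJ)/def2-SVP less 4.2 kcal/mol, allowing 1.2 kcal/mol, as far as that span reaches from the median; what the margin covers is the shift's spread among the counted steps, not the error of either level.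

Applied to this step, the rule turns -64.7 kcal/mol into -68.9 kcal/mol (less 4.2 kcal/mol); at ωB97M-V/def2-TZVP the calculation gives -68.0 kcal/mol; 0.9 kcal/mol apart, inside the margin.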